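Student: In `CC(=O)[C:6]1=[CH:1][C@H:3](C)[C:9](=O)[O:7][CH2:5]1>>CC(=O)[C:6](/[CH:1]=[CH:3]/C)=[CH2:5].O=[C:9]=[O:7]`, how high is the barrier, and how much does that number depend on the level of theory?

Tutor: Start with the bonds. C3-C9 and C5-O7 are the two that break. The others change their order: C3-C1 rises to a double bond, C6-C5 rises to a double bond, O7-C9 rises to a double bond, and C1-C6 drops to a single bond. The ring as drawn has six atoms, C6, C1, C3, C9, O7 and C5. It opens, C9 and O7 leave as carbon dioxide, the acetyl group stays on C6, and the methyl group stays on C3.

As drawn, from left to right, this step is a retro-hetero-Diels-Alder loss of carbon dioxide from a 3,6-dihydro-2-pyranone to a diene.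

The saddle point of this step and the minima on both sides were optimised at B3LYP-D3(BJ)/def2-SVP in the gas phase. Each other level you meet below is a single point on those geometries. Energies are given in electronic energy at B3LYP-D3(BJ)/def2-SVP in the gas phase, unless something else is named, and a barrier is counted from the reactant at its lowest located minimum.

How high is the saddle point, then? The calculation finds a barrier of 38.9 kcal/mol in electronic energy above the reactant at its lowest located minimum at B3LYP-D3(BJ)/def2-SVP in the gas phase. And what separates the two sides of the step? Between them stands a reaction energy in electronic energy between the separate, relaxed molecules of the two sides at B3LYP-D3(BJ)/def2-SVP in the gas phase that comes to 4.1 kcal/mol.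

Now keep the functional and change the basis set. This single point yields a barrier of 38.0 kcal/mol in electronic energy above the reactant at its lowest located minimum at B3LYP-D3(BJ)/6-31G(d)//B3LYP-D3(BJ)/def2-SVP in the gas phase. Across the whole step it gives a reaction energy in electronic energy between the separate, relaxed molecules of the two sides at B3LYP-D3(BJ)/6-31G(d)//B3LYP-D3(BJ)/def2-SVP in the gas phase that comes to 4.7 kcal/mol. How large is the shift? Going from B3LYP-D3(BJ)/def2-SVP to B3LYP-D3(BJ)/6-31G(d)//B3LYP-D3(BJ)/def2-SVP, in electronic energy in the gas phase, moves the barrier, counted from the reactant at its lowest located minimum, by 1.0 kcal/mol, which counts as about the same.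

Next, change the functional and return to the basis set of the optimisation. That single point yields a barrier of 46.5 kcal/mol in electronic energy above the reactant at its lowest located minimum at ωB97X-D/def2-SVP//B3LYP-D3(BJ)/def2-SVP in the gas phase. For the whole step there is a reaction energy in electronic energy between the separate, relaxed molecules of the two sides at ωB97X-D/def2-SVP//B3LYP-D3(BJ)/def2-SVP in the gas phase that comes to 8.2 kcal/mol. Set against the starting level, going from B3LYP-D3(BJ)/def2-SVP to ωB97X-D/def2-SVP//B3LYP-D3(BJ)/def2-SVP, in electronic energy in the gas phase, raises the barrier, counted from the reactant at its lowest located minimum, by 7.5 kcal/mol.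

Two other basis sets remain with this second functional. What does the first of them give? Its single point yields a barrier of 43.0 kcal/mol in electronic energy above the reactant at its lowest located minimum at ωB97X-D/6-311+G(d,p)//B3LYP-D3(BJ)/def2-SVP in the gas phase. The whole step comes out as a reaction energy in electronic energy between the separate, relaxed molecules of the two sides at ωB97X-D/6-311+G(d,p)//B3LYP-D3(BJ)/def2-SVP in the gas phase that comes to 2.8 kcal/mol. Here, going from B3LYP-D3(BJ)/def2-SVP to ωB97X-D/6-311+G(d,p)//B3LYP-D3(BJ)/def2-SVP, in electronic energy in the gas phase, raises the barrier, counted from the reactant at its lowest located minimum, by 4.0 kcal/mol.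

And the final basis set? This single point yields a barrier of 43.8 kcal/mol in electronic energy above the reactant at its lowest located minimum at ωB97X-D/def2-TZVP//B3LYP-D3(BJ)/def2-SVP in the gas phase. The whole step comes out as a reaction energy in electronic energy between the separate, relaxed molecules of the two sides at ωB97X-D/def2-TZVP//B3LYP-D3(BJ)/def2-SVP in the gas phase that comes to 2.0 kcal/mol. For this last pair of numbers, going from B3LYP-D3(BJ)/def2-SVP to ωB97X-D/def2-TZVP//B3LYP-D3(BJ)/def2-SVP, in electronic energy in the gas phase, raises the barrier, counted from the reactant at its lowest located minimum, by 4.9 kcal/mol.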